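`CC[C:1]#[N+:8][N-:5]C.COC(=O)[C:4]#[N:6]`

An ethyl group sits on C1 and a methyl group on N5 of the nitrile imine, and a methyl ester group sits on C4 of the nitrile, in the reaction as drawn: `CC[C:1]#[N+:8][N-:5]C.COC(=O)[C:4]#[N:6]>>CC[c:1]1[n:8][n:5](C)[c:4](C(=O)OC)[n:6]1`. The step drawn here, read from left to right, is a 1,3-dipolar cycloaddition of a nitrile imine to a nitrile. In the nitrile imine, `CC[C:1]#[N+:8][N-:5]C`, C1 is joined to N8 by a triple bond, N8 carries a formal positive charge and bears no substituent, and N5, singly bonded to N8, carries a formal negative charge. In the nitrile, `COC(=O)[C:4]#[N:6]`, C4 is joined to N6 by a triple bond, and N6 is the terminal atom of the cyano group. The product, `CC[c:1]1[n:6][c:4](C(=O)OC)[n:5](C)[n:8]1`, is an uncharged triazole whose five-membered ring runs through C1, N8, N5, C4 and N6, with three nitrogen atoms and two carbon atoms. Two bonds are new on the product side: C1-N6 joins the substituted carbon of the nitrile imine to the nitrile nitrogen, and N5-C4 joins the methylated nitrogen to the nitrile carbon. No bond is gone. C1-N8 and N6-C4, each drawn triple on the reactant side, are ring bonds on the product side. N6 now stands between C1 and C4. Reaction energies are differences between the separate, relaxed molecules of the two sides; all energies are electronic energies in the gas phase; one set of geometries, optimised at B3LYP-D3(BJ)/def2-SVP, serves both levels. This step's reaction energy is -93.8 kcal/mol at B3LYP-D3(BJ)/def2-SVP and -85.2 kcal/mol at B3LYP-D3(BJ)/def2-TZVP, a shift of +8.6 kcal/mol. In this class, with 63 steps counted, shifts run from +8.1 kcal/mol to +10.5 kcal/mol in eight cases of ten, with a median of +9.2 kcal/mol; among those counted, this step lies inside that span. For a further step in this class, the class's rule gives its reaction energy at B3LYP-D3(BJ)/def2-TZVP as the one at B3LYP-D3(BJ)/def2-SVP plus 9.2 kcal/mol; the margin is 1.3 kcal/mol, as far as that span reaches from the median; that margin is on the change of level alone. This step by the rule: -93.8 kcal/mol plus 9.2 kcal/mol comes to -84.6 kcal/mol, where B3LYP-D3(BJ)/def2-TZVP gives -85.2 kcal/mol, 0.6 kcal/mol away, inside the margin.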